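The forecaster thought first of the four-membered ring and pictured it splitting in two. The step as drawn runs `O=[C:5]1[CH2:8][C@:2](c2ccccc2)(c2ccoc2)[O:4]1>>O=[C:5]=[O:4].c1ccc([C:2](c2ccoc2)=[CH2:8])cc1`. As drawn, from left to right, this step is a loss of carbon dioxide from a beta-lactone ([2+2] cycloreversion to an alkene).

Read the drawing atom by atom. The lactone ring of the starting material has four atoms. Going round it, the carbonyl carbon C5 is joined to the methylene carbon C8, C8 to the quaternary carbon C2, C2 to the ring oxygen O4, and O4 back to C5. C2 also carries a phenyl group and a furyl group. Two ring bonds break, C8-C5 and C2-O4. C8-C2 rises to a double bond, which gives an alkene with both aryl groups on one carbon and a methylene end on the other. O4-C5 rises to a double bond, and C5 leaves with its two oxygens as carbon dioxide. One molecule goes in and two come out. The phenyl and furyl groups come through the step as they went in.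

The forecaster reasoned that the phenyl and furyl groups on C2 would stabilise positive charge there as C2-O4 stretched. It thought that C2-O4 should go first and should be clearly broken but still interacting at the transition state. The forecaster expected C8-C5 to lag, stretched from a single bond but still far from cleaved. The forecaster reasoned that charge spread over two rings should keep the barrier below that of a purely aliphatic lactone. The forecaster reasoned that one bond would be largely gone while the other was only partly stretched, and that the alkene would not yet have its final shape. It concluded that the transition state should be central.

How high is the climb from the ring to the saddle point? Barriers are counted from the reactant at its lowest located minimum; unless something else is named they are given in electronic energy, in the gas phase, at ωB97M-V/def2-TZVP//B3LYP-D3(BJ)/def2-SVP. On the geometries optimised at B3LYP-D3(BJ)/def2-SVP, the saddle point's and those of the minima on both sides, the barrier in electronic energy above the reactant at its lowest located minimum in the gas phase comes to 25.1 kcal/mol at B3LYP-D3(BJ)/def2-SVP, 35.6 kcal/mol at M06-2X/6-31G(d), 32.4 kcal/mol at M06-2X/def2-TZVP, 30.8 kcal/mol at PBE0-D3(BJ)/def2-SVP and 32.6 kcal/mol at ωB97M-V/def2-TZVP. The blind forecast of 32.0 kcal/mol for the barrier in electronic energy above the reactant at its lowest located minimum at ωB97M-V/def2-TZVP//B3LYP-D3(BJ)/def2-SVP in the gas phase came out 0.6 kcal/mol too low, which counts as a hit. The step from end to end carries a reaction energy in electronic energy between the separate, relaxed molecules of the two sides at ωB97M-V/def2-TZVP//B3LYP-D3(BJ)/def2-SVP in the gas phase that comes to -9.7 kcal/mol.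

Now for the geometry of the opening ring. How far apart have the quaternary carbon and the ring oxygen moved at the saddle point? The optimised structures have C2-O4 measuring 1.49 Å at the reactant end of the path and C2-O4 measuring 2.30 Å at the transition state. The forecast of 2.30 Å for C2-O4 came out exactly right, which counts as a hit.

And what of the carbon-carbon bond of the ring? Here the two structures show C8-C5 measuring 1.52 Å at the reactant end of the path and C8-C5 measuring 1.67 Å at the transition state. For this bond, the forecast of 1.85 Å for C8-C5 came out 0.18 Å too long.

Distances give only the shape of the molecule, so the electrons are the next thing to ask about. By bond order is meant the Wiberg bond order in the IAO basis, by charge the IAO charge, at B3LYP-D3(BJ)/def2-SVP. The two ring bonds that break stand at a C2-O4 bond order of 0.13 at the transition state and a C8-C5 bond order of 0.71. The remaining two ring links stand at a C8-C2 bond order of 1.14 and an O4-C5 bond order of 1.47.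

What happens on the ring oxygen? The calculation places a charge of -0.37 e on O4 at the reactant end of the path and a charge of -0.56 e on O4 at the transition state. The carbonyl carbon next to it shows a charge of 0.53 e on C5 at the reactant end of the path and a charge of 0.54 e on C5 at the transition state.

Where on the path does the saddle point sit? Along the path the bonds change in one stage, and along the path C2-O4 changes before C8-C5. C2-O4 stands at 85% of its change in bond order at the transition state, and C8-C5 stands at 25% of its change in bond order. The two breaking bonds have made 55% of their change in bond order on average, with a synchronicity of 0.46 at the transition state. The blind forecast that the transition state would be central holds: the saddle point is central.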